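Groups on the reacting atoms, straight from the drawing: `C/[C:3](=[CH:6]/[C:9](C(F)(F)F)=[O:5])[O:2][CH:4]=O>>C[C:3](/[CH:6]=[C:9](/C(F)(F)F)[O:5][CH:4]=O)=[O:2]`. C3 carries the methyl group and O2, and a double bond joins it to C6, which carries one hydrogen. C9, bonded to C6, carries the trifluoromethyl group and a double bond to O5. O2 carries the formyl group, whose carbon is C4; C4 has its hydrogen and its own carbonyl oxygen, which stays unlabelled and is double-bonded on both sides of the arrow.

Walk the chain and you get O2, C3, C6, C9, O5: five atoms with an oxygen at each end. One end oxygen holds the formyl group, the other holds nothing beyond C9. Across the double bond at C3 and C6, the drawing puts O2 and C9 on the same side, with the methyl group opposite.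

Now the other side of the arrow. C4 hangs on O5, and O2 is a bare carbonyl oxygen on C3. So the formyl group has changed oxygens, and the chain between them has been rewritten to suit. The double bond now joins C6 and C9, with O5 and C3 on the same side of it and the trifluoromethyl group opposite. Neither the methyl group nor the trifluoromethyl group changes its carbon. Note the swap: the reactant has the formyloxy unit on the methyl-bearing carbon and the carbonyl on the trifluoromethyl-bearing carbon, and the product has it the other way round.

How high is the pass between these two structures?

Energies are electronic, at B3LYP-D3(BJ)/def2-SVP; the barrier is counted from the minimum at the reactant end of the path; each number in a solvent rests on single points at the gas-phase geometries and is set against the gas phase; 0.5 kcal/mol or less counts as about the same. In the calculation, the transfer of C4 from O2 to O5 has a barrier of 12.4 kcal/mol in the gas phase. In the conductor-like model acetonitrile raises the barrier by 0.7 kcal/mol and toluene raises it by 0.4 kcal/mol: the second counts as about the same as in the gas phase. In SMD acetonitrile raises the barrier by 0.3 kcal/mol and toluene leaves it unchanged to the tenth of a kcal/mol: both count as about the same as in the gas phase. For each solvent the two continuum models, the conductor-like one and SMD, give barriers within 0.5 kcal/mol of each other. Charges are IAO charges. As drawn, O2 and O5 are the two oxygens that trade the formyl carbon C4, and C3, C6 and C9 are the three carbons of the chain between them: O5-C4 forms, O2-C4 breaks, C9-C6 rises to a double bond, C3-O2 rises to a double bond, O5-C9 drops to a single bond, and C6-C3 drops to a single bond. The labelled atoms bear about as much charge, whatever its sign, at the transition state as at the reactant end of the path. In every 100 steps computed alike whose labelled atoms bear about as much charge, signs aside, at the transition state, acetonitrile in the conductor-like model lowers the barrier in 48, raises it in 17 and leaves it about the same in 35: this step belongs to the 17 with the higher barrier; in SMD acetonitrile leaves this step's barrier about the same.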